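First reaction: `NC(=O)C1C[CH2:5]1.N=[C:6]=[CH2:1]>>[H]/N=[C:6](/[CH3:1])[CH:5]1CC1C(N)=O`. Second reaction: `[H]/N=[C:4](/N)[O:8]N.C[CH:7]=[CH2:11]>>[H]/N=[C:4](/N)[C@@H:7](C)[CH2:11][O:8]N`.

Of the cyclopropane amide adding a ring carbon and one of its hydrogens across the ketenimine, and the isourea adding its central carbon and its oxygen across propene, which has the higher barrier, in electronic energy and in free energy, and by how much in each?

Start with the left side of the first reaction. One partner is a cyclopropane carrying a primary amide: a three-membered carbon ring in which one ring carbon bears the carbonyl group with its amide nitrogen, and the other two ring carbons are plain methylene units. The label C5 marks one of those methylene carbons, and one of its two hydrogens is called H5 here. C5 is bonded to the amide-bearing ring carbon and to the remaining methylene carbon. The other partner is the parent ketenimine, a chain of three heavy atoms: a terminal methylene carbon C1, a central carbon C6, and a nitrogen that carries one hydrogen. C6 has a double bond to each of its two neighbours.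

Now what changes. C5-H5 breaks. H5 moves over to the methylene end of the ketenimine, and C1-H5 forms. C5-C6 forms, which joins the ring to the central carbon of the chain. C1-C6 drops to a single bond. At the transition state the reacting atoms C5, H5, C1 and C6 form a ring of four atoms. Two bonds form, one breaks, and one goes from double to single.

Reading the product: C1 has become a methyl group with three hydrogens. C6 keeps its double bond to nitrogen, so the product is an imine, and C6 bears the methyl group, the imine nitrogen with its hydrogen, and the ring through C5. C5 holds one hydrogen in the product, where it held two at the start. The three-membered ring is still there, and the amide group is untouched. New at the end: a carbon-carbon bond from ring to imine carbon, and a methyl group. Gone: the pair of adjacent double bonds.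

Over to the second reaction. One partner is an isourea with an extra amino group on its oxygen. Its central carbon C4 carries an imine nitrogen with one hydrogen, an amino group, and the oxygen O8. O8 bears the second amino group, so the molecule holds an oxygen-nitrogen single bond. The other partner is propene: C7 carries the methyl group and one hydrogen, C11 is the terminal methylene carbon, and a double bond joins the two.

Here C4-O8 breaks. C7-C4 forms, and C11-O8 forms. C7-C11 drops to a single bond. At the transition state the reacting atoms C4, O8, C11 and C7 form a ring of four atoms. Again two bonds form, one breaks, and one goes from double to single. The two alkene carbons end up inserted between the old partners of a single bond: C4 and O8 were neighbours, and now a two-carbon link stands between them.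

The product is an open chain. C4 keeps its imine nitrogen and its amino group, so that end is now an amidine, attached through carbon. C7 holds four different groups (the amidine carbon, the methyl group, a hydrogen and C11), which makes it a stereocentre, and the drawing gives it one configuration. C11 is a methylene carbon bonded to O8, and O8 keeps its amino group. Every hydrogen stays on the atom it started on.

Reading the two side by side. Alike: two neutral molecules on the left, one on the right, and in each a new carbon-carbon bond and a carbon-carbon double bond that ends single. Different: the atom that changes partner is a hydrogen in the first reaction and an oxygen, with its amino group, in the second. The first reaction keeps a three-membered ring through to its product, and the second has no ring in any drawn molecule. The second product gains a stereocentre, and the first also gains one at a reacting atom, C5, though the drawing does not mark its configuration. Heavy atoms, counted off the drawings: nine in the first reaction, eight in the second. Bonds to hydrogen on the left sides: seven in the cyclopropane amide and three in the ketenimine; five in the isourea and six in propene.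

Laid side by side, in the first reaction a hydrogen is among the atoms whose bonds form or break, in the second reaction none is; both start from two molecules and end as one; the two are paired because their electronic barriers lie within 5.0 kcal/mol, their heavy atoms within three, they share no molecule and are not of one class.

The level is ωB97M-V/def2-TZVP on geometries from B3LYP-D3(BJ)/def2-SVP in the gas phase throughout; each barrier is counted from the separated molecules. Zero-point and thermal terms come from a frequency calculation at B3LYP-D3(BJ)/def2-SVP, at 298.15 K.

From electronic energy to free energy, the first reaction's barrier in kcal/mol reads 70.5 (electronic energy), 69.3 (zero-point energy added), 68.6 (enthalpy), 80.9 (free energy, harmonic, 1 atm), 79.5 (free energy, low modes after Grimme, 1 M). From electronic energy to free energy, the second reaction's barrier in kcal/mol reads 66.3 (electronic energy), 66.0 (zero-point energy added), 65.6 (enthalpy), 78.1 (free energy, harmonic, 1 atm), 76.4 (free energy, low modes after Grimme, 1 M).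

Each drawing has two molecules on its left and one on its right. At 298.15 K a move of the standard state from 1 atm to 1 M takes 1.9 kcal/mol (RT ln 24.46) off both free-energy barriers: two molecules become one saddle point in each reaction. The low modes' treatment after Grimme moves the first reaction's barrier by +0.5 and the second's by +0.2 kcal/mol in the last step, apart from the standard state.

The first reaction's barrier is the higher in both: by 4.2 kcal/mol in electronic energy and by 3.1 kcal/mol in free energy (low modes after Grimme, 1 M), a gap narrower by 1.1 kcal/mol. Step by step, the first reaction's barrier less the second's changes by -0.9 with zero-point energy, by -0.3 on the way to enthalpy, by -0.2 on the way to free energy and by +0.3 kcal/mol in the last step: together -1.1 kcal/mol, from +4.2 kcal/mol in electronic energy to +3.1 kcal/mol in free energy (low modes after Grimme, 1 M); a plus raises the first reaction's barrier against the second's. No other step moves the gap as far as zero-point energy does; that step leads in 57 of every 100 pairs of this kind (a hydrogen at the changing bonds in one reaction alone; both from two molecules to one) drawn as this one is, computed alike, in which one step leads at all. With zero-point energy the first reaction's barrier changes by -1.2 and the second reaction's by -0.3 kcal/mol: the lower step, by 0.9 kcal/mol, is the first reaction's.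

C5-H5 sits on a methylene carbon of the three-membered ring, next to the ring carbon that bears the amide group. Above 2,500 cm-1 the first reaction has ten modes in the two separate molecules and nine at the saddle point, the second eleven and eleven; in both the first count equals the number of bonds to hydrogen atoms; the first reaction has one such mode fewer at its saddle point and one bond to hydrogen that breaks, C5-H5; the second reaction has none fewer and none that breaks. Bonds to hydrogen on one side, everything else on the other: of the two zero-point steps the modes above 2,500 cm-1 give -4.5 in the first reaction and 0.0 kcal/mol in the second, 4.5 kcal/mol apart, the lower in the first reaction; all other modes together give +3.3 in the first and -0.3 kcal/mol in the second. For the cyclopropane amide and isourea pair, as in 67 of 100 pairs of this kind, the reaction with a hydrogen among the atoms whose bonds form or break has the lower zero-point step; this share is counted over all pairs of the kind, and asks only which zero-point step is the lower. In the first reaction one stretch of a bond to hydrogen, a mode above 2,500 cm-1, is there in the two separate molecules and not at the saddle point: that of the bond that breaks; its zero-point energy comes off the barrier; the modes above 2,500 cm-1 put 4.5 kcal/mol between the two zero-point steps, and all other modes together take back 3.6 kcal/mol of it.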